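Let us put the bonds we have to make and break on the board, with the drawing in front of us: `CC[S@@:6]([CH2:4][CH3:2])=[N:9]C(=O)c1cccc(Cl)c1>>[CH2:2]=[CH2:4].CC[S:6][NH:9]C(=O)c1cccc(Cl)c1`. H2-N9 forms, H2-C2 breaks and C4-S6 breaks. C2-C4 rises to a double bond, and S6-N9 drops to a single bond. Look at where the atoms stand in the reactant: H2 is bonded to C2, C2 is bonded to C4, and C4 is bonded to S6. S6 also carries an ethyl group that plays no part in the drawn change, and it is double-bonded to N9, which bears the chlorobenzoyl group. On the right, C2 and C4 have left as one small molecule, and H2 has arrived on N9.

As drawn, from left to right, this step is a syn elimination of a sulfilimine over five centres, the nitrogen taking the beta hydrogen, giving an alkene and a sulfenamide.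

We take the saddle point and the minima on both sides as they were optimised at B3LYP-D3(BJ)/def2-SVP, and every other level is a single point on those structures. So three questions go on the board. How high does the saddle point stand above the reactant? By how many kilocalories does that number differ from one level to the next? And what sign does the reaction energy carry at each level? Before we write any energy, we fix our terms: the level is B3LYP-D3(BJ)/def2-SVP in the gas phase, the energies are given in electronic energy and a barrier is counted from the reactant at its lowest located minimum, unless something else is named.

We start with the shifts, going through the levels one functional after another, and inside one functional one basis set after another. Our opening entry is this one: in electronic energy in the gas phase, the change from B3LYP-D3(BJ)/def2-SVP to B3LYP/6-31G(d)//B3LYP-D3(BJ)/def2-SVP raises the barrier, counted from the reactant at its lowest located minimum, by 4.2 kcal/mol. Now we set the dispersion term aside: at B3LYP-D3(BJ)/def2-SVP, in electronic energy, the D3(BJ) dispersion term moves the barrier, counted from the reactant at its lowest located minimum, by 0.7 kcal/mol: the two values count as about the same. We move on to a new functional: in electronic energy in the gas phase, the change from B3LYP-D3(BJ)/def2-SVP to PBE0-D3(BJ)/def2-SVP//B3LYP-D3(BJ)/def2-SVP raises the barrier, counted from the reactant at its lowest located minimum, by 2.3 kcal/mol. Our next entry opens the last functional on the board: in electronic energy in the gas phase, the change from B3LYP-D3(BJ)/def2-SVP to ωB97X-D/6-311+G(d,p)//B3LYP-D3(BJ)/def2-SVP raises the barrier, counted from the reactant at its lowest located minimum, by 6.9 kcal/mol. We finish the column with its second basis set: in electronic energy in the gas phase, the change from B3LYP-D3(BJ)/def2-SVP to ωB97X-D/def2-TZVP//B3LYP-D3(BJ)/def2-SVP raises the barrier, counted from the reactant at its lowest located minimum, by 10.0 kcal/mol.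

Now we write up the barriers themselves, in the same order of levels, with the level of our geometries at the head of the row. Keeping the structures of the saddle point and of the minima on both sides as B3LYP-D3(BJ)/def2-SVP gave them, the barrier in electronic energy above the reactant at its lowest located minimum in the gas phase is 25.6 kcal/mol at B3LYP-D3(BJ)/def2-SVP, 29.8 kcal/mol at B3LYP/6-31G(d), 26.3 kcal/mol at B3LYP/def2-SVP, 27.9 kcal/mol at PBE0-D3(BJ)/def2-SVP, 32.5 kcal/mol at ωB97X-D/6-311+G(d,p) and 35.6 kcal/mol at ωB97X-D/def2-TZVP.

That leaves the third question, the balance between the two sides of the drawing, and we give it a row of its own. We begin with a 2.5 kcal/mol reaction energy in electronic energy between the separate, relaxed molecules of the two sides at B3LYP-D3(BJ)/def2-SVP in the gas phase. Beside it we write a 0.9 kcal/mol reaction energy in electronic energy between the separate, relaxed molecules of the two sides at B3LYP/6-31G(d)//B3LYP-D3(BJ)/def2-SVP in the gas phase. Next on the board goes a -3.2 kcal/mol reaction energy in electronic energy between the separate, relaxed molecules of the two sides at B3LYP/def2-SVP//B3LYP-D3(BJ)/def2-SVP in the gas phase. Then comes a 7.3 kcal/mol reaction energy in electronic energy between the separate, relaxed molecules of the two sides at PBE0-D3(BJ)/def2-SVP//B3LYP-D3(BJ)/def2-SVP in the gas phase. After that we enter a 2.2 kcal/mol reaction energy in electronic energy between the separate, relaxed molecules of the two sides at ωB97X-D/6-311+G(d,p)//B3LYP-D3(BJ)/def2-SVP in the gas phase. The row closes with a 6.1 kcal/mol reaction energy in electronic energy between the separate, relaxed molecules of the two sides at ωB97X-D/def2-TZVP//B3LYP-D3(BJ)/def2-SVP in the gas phase.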